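`F[C:2]([CH:7]=[CH2:5])=[CH2:6].C=CC(=O)[CH:9]=[CH2:3]`

Look at one position with me: the group on C2 of the diene. Four groups are tried there: fluoro in `C=CC(=C)F`, cyano in `C=CC(=C)C#N`, bromo in `C=CC(=C)Br` and chloro in `C=CC(=C)Cl`. The partner is the same molecule every time, `C=CC(=O)C=C`, a ketone with a vinyl group on each side of the carbonyl carbon.

What do all four share? You can read it from the labelled reaction of the fluoro member, `F[C:2]([CH:7]=[CH2:5])=[CH2:6].C=CC(=O)[CH:9]=[CH2:3]>>C=CC(=O)[C@H:9]1[CH2:5][CH:7]=[C:2](F)[CH2:6][CH2:3]1`. One vinyl group of the ketone, C9 and C3, adds across the ends of the diene, C5 and C6. Two bonds form, C5-C9 and C6-C3, and the reacting atoms make a ring of six atoms at the transition state. C5-C7, C2-C6 and C9-C3 each drop to a single bond, and C7-C2 rises to a double bond.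

Where does the varied group sit? Right on a reacting atom. C2 is one of the six ring atoms. It is bonded to C6, which takes up the new bond C6-C3, and C7 connects it to C5. In the product the group stays on C2, at one end of the ring double bond C7-C2.

How do the members sort as drawn? In the fluoro, chloro and bromo members a single halogen atom is bonded to C2. In the cyano member, C2 carries a carbon that is triple-bonded to nitrogen. All four close their ring through the same labelled atoms.

That leaves two open questions for you. How high is the barrier for each group? And what else changes from member to member along with it?

For this we need energies. What follows is electronic energy at ωB97M-V/def2-TZVP on geometries from B3LYP-D3(BJ)/def2-SVP in the gas phase wherever nothing else is named, with each barrier counted from the separated molecules.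

How high, then, is each climb? In rising order of the barrier in electronic energy above the separated molecules at ωB97M-V/def2-TZVP//B3LYP-D3(BJ)/def2-SVP in the gas phase: the cyano member, 14.2 kcal/mol, and the bromo member, 14.6 kcal/mol, and the chloro member, 14.7 kcal/mol, about the same; the fluoro member, 15.8 kcal/mol.

Start with the reaction energy, one quantity at a time. Forming `C=CC(=O)[C@H]1CC=C(F)CC1` carries a reaction energy of -47.2 kcal/mol in electronic energy between the separate, relaxed molecules of the two sides at ωB97M-V/def2-TZVP//B3LYP-D3(BJ)/def2-SVP in the gas phase for the fluoro member. The ring `C=CC(=O)[C@@H]1CC=C(C#N)CC1` comes with a reaction energy of -49.2 kcal/mol in electronic energy between the separate, relaxed molecules of the two sides at ωB97M-V/def2-TZVP//B3LYP-D3(BJ)/def2-SVP in the gas phase for the cyano member. Turn to `C=CC(=O)[C@@H]1CC=C(Br)CC1` and you find a reaction energy of -48.6 kcal/mol in electronic energy between the separate, relaxed molecules of the two sides at ωB97M-V/def2-TZVP//B3LYP-D3(BJ)/def2-SVP in the gas phase for the bromo member. For `C=CC(=O)[C@H]1CC=C(Cl)CC1` you have a reaction energy of -48.1 kcal/mol in electronic energy between the separate, relaxed molecules of the two sides at ωB97M-V/def2-TZVP//B3LYP-D3(BJ)/def2-SVP in the gas phase for the chloro member.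

Now the new bonds at the saddle point. By bond order is meant the Wiberg bond order in the IAO basis, at B3LYP-D3(BJ)/def2-SVP. The transition state is early in all four members.

Which of the two new bonds has come further, and by how much? Begin with fluoro: C5-C9 stands at 22% of its change in bond order at the transition state of the fluoro member, and C6-C3 stands at 47% of its change in bond order. Now cyano: C5-C9 stands at 21% of its change in bond order at the transition state of the cyano member, and C6-C3 stands at 45% of its change in bond order. On to bromo: C5-C9 stands at 22% of its change in bond order at the transition state of the bromo member, and C6-C3 stands at 46% of its change in bond order. And for chloro: C5-C9 stands at 22% of its change in bond order at the transition state of the chloro member, and C6-C3 stands at 46% of its change in bond order.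

What do the distances look like? Read them in pairs: the optimised structures have lengths of 2.60 Å for C5-C9 and 2.04 Å for C6-C3 at the transition state of the fluoro member and lengths of 2.61 Å for C5-C9 and 2.05 Å for C6-C3 at the transition state of the cyano member. The remaining two have lengths of 2.60 Å for C5-C9 and 2.05 Å for C6-C3 at the transition state of the bromo member and lengths of 2.60 Å for C5-C9 and 2.04 Å for C6-C3 at the transition state of the chloro member.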